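In `c1cc(-c2cc[c:7]([N:9]=[N+:5]=[N-:6])[n:1]c2)ccn1>>c1cc(-c2cc[c:7]3[n:9][n:5][n:6][n:1]3c2)ccn1`, which bonds have to be made and which have to be broken, starting with N1-N6?

As drawn, from left to right, this step is an azide-tetrazole ring closure.

N1-N6 is the one new bond on the product side, and the drawing has no bond that breaks. Let us take the left side of the arrow. The reactant is a pyridine ring with two substituents. N1 is its ring nitrogen, with two ring neighbours and no substituent. C7 is the ring carbon next to N1, and it carries an azide group, a chain of three nitrogens: N9 is bonded to C7, N5 stands in the middle with a formal plus charge, and N6 is the terminal atom with a formal minus charge. The ring carbon opposite C7 carries a second pyridine ring, joined through the carbon opposite that ring's own nitrogen.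

The right side of the arrow is an isomer of the reactant. N6, terminal on the left, has two nitrogen neighbours here, N5 and N1, and N1 has three ring bonds. C7, N9, N5, N6 and N1 form a five-membered tetrazole ring with four nitrogens in it, and C7 and N1 are shared between this ring and the six-membered ring. The product is drawn with no formal charges. C7-N9, a single bond on the left, gains double-bond character in the new ring.

All energies are electronic energies in the gas phase; both levels are run on one set of geometries, from B3LYP-D3(BJ)/def2-SVP; a reaction energy is the difference between the reactant and the product, each at its lowest located minimum. This step's reaction energy reads -1.2 kcal/mol at M06-2X/def2-TZVP and -3.7 kcal/mol at ωB97M-V/def2-TZVP; that is a shift of -2.5 kcal/mol. For this class (401 counted steps), the shift has a median of -2.4 kcal/mol, eight of ten from -2.9 kcal/mol to -2.2 kcal/mol; among those counted, this step lies inside that span. On a further step of the class, the reaction energy at ωB97M-V/def2-TZVP is estimated as the one at M06-2X/def2-TZVP less 2.4 kcal/mol; 0.5 kcal/mol is the margin, that span's farthest reach from its median; the margin tells how well the one level can stand in for the other in this class, not how accurate either is. This step by the rule: -1.2 kcal/mol less 2.4 kcal/mol comes to -3.6 kcal/mol; at ωB97M-V/def2-TZVP the calculation gives -3.7 kcal/mol; the difference, 0.1 kcal/mol, is inside the margin.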